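An ethyl group on oxygen, and next to that oxygen a nitrogen with two further carbon groups: these stand at the reacting atoms of `[H]/N=C/[N:8](C)[O:4][CH2:3]C>>[H]/N=C/[N+:8](C)([O-:4])[CH2:3]C`. A carbon-nitrogen bond forms and a carbon-oxygen bond breaks: this pattern the step shares with the other members of its class, steps that start from one molecule, all from two public data sets, all recomputed at one level. Of a structure only the changing bonds, and which of them have an atom in common, decide on membership; 10 non-hydrogen atoms is the largest member's size.

What is the reactant? It is a formamidine in an open chain. A carbon with one hydrogen of its own joins an imine nitrogen, which carries a hydrogen, to the second nitrogen of the molecule, N8.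

What surrounds N8 in the reactant? It has three single bonds and no formal charge. One goes to that formamidine carbon, one to a methyl group and one to O4.

And the oxygen? O4 has two single bonds, to N8 and to C3, and no formal charge. C3 is the methylene end of the ethyl group, with two hydrogens and a methyl group of its own.

Which bonds change, and between which atoms? C3-O4 breaks and C3-N8 forms, in the same step. C3 and N8 stand one atom apart in the reactant, with O4 between them, so the new bond joins two atoms that share a neighbour.

What is new in the product? C3 now bears N8 in place of O4. N8 carries a formal positive charge, and O4, bound to N8 alone, has a formal negative charge.

In this class one molecule passes through the saddle point; level, geometries and harmonic frequencies: B3LYP-D3(BJ)/def2-SVP; an ideal gas, 298.15 K, 1 atm; barriers count from the minimum at the reactant end of the path. To reach a free energy of activation the electronic barrier is corrected for zero-point energy, for thermal enthalpy and, through minus the temperature times its change, for entropy. -1.8 kcal/mol: that is the correction of this step, whose barrier is 77.4 kcal/mol in electronic energy and 75.6 kcal/mol in free energy. Over 111 counted steps of the class: a median correction of -1.6 kcal/mol, -2.4 kcal/mol to -0.5 kcal/mol for four in five; this step's correction lies inside that range. To estimate a further step of this class, take 1.6 kcal/mol off its electronic barrier and expect to be within 1.1 kcal/mol, as for at least four in five counted steps. For this step the median correction gives 75.8 kcal/mol, the computed barrier 75.6 kcal/mol: a gap of 0.2 kcal/mol, inside the margin.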